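Start with `C[N-:7][N+:4]#[C:9]c1ccc(F)cc1`. Its end nitrogen, N7, carries a methyl group and the formal negative charge. The middle nitrogen, N4, carries the formal positive charge, and the carbon at the other end, C9, carries a phenyl ring with fluorine in the para position. The second molecule, `[CH:3]#[C:2]OC`, is an alkyne with two distinct ends: C2 carries a methoxy group through its oxygen, and C3 carries a hydrogen.

As drawn, from left to right, this step is a 1,3-dipolar cycloaddition of a nitrile imine to an alkyne.

Which atoms meet? The drawn product `CO[c:2]1[cH:3][c:9](-c2ccc(F)cc2)[n:4][n:7]1C` settles the pairing. Two bonds form, C9-C3 and N7-C2, so the methoxy-bearing carbon ends up bonded to the methyl-bearing nitrogen. N4 takes no new partner and stays between N7 and C9. As drawn, the product has a ring of five atoms: C2, C3, C9, N4 and N7.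

Where do the energies come from? The saddle point and the minima on both sides were optimised at B3LYP-D3(BJ)/def2-SVP, and at the saddle point the reacting atoms form a ring of five atoms. Every other level here is a single point on those geometries. What follows is electronic energy at B3LYP-D3(BJ)/def2-SVP in the gas phase wherever nothing else is named, with each barrier counted from the separated molecules.

What does a change of functional do, with the basis set kept? Set against B3LYP-D3(BJ)/def2-SVP, PBE0-D3(BJ)/def2-SVP//B3LYP-D3(BJ)/def2-SVP moves the barrier, counted from the separated molecules, by 0.2 kcal/mol, which counts as about the same, both in electronic energy in the gas phase.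

And a change of basis set, with that functional kept? Set against B3LYP-D3(BJ)/def2-SVP, PBE0-D3(BJ)/def2-TZVP//B3LYP-D3(BJ)/def2-SVP raises the barrier, counted from the separated molecules, by 2.5 kcal/mol, both in electronic energy in the gas phase.

What of the remaining level, which has another functional and another basis set at once? Set against B3LYP-D3(BJ)/def2-SVP, ωB97X-D/6-311+G(d,p)//B3LYP-D3(BJ)/def2-SVP raises the barrier, counted from the separated molecules, by 4.7 kcal/mol, both in electronic energy in the gas phase.

How high does the barrier stand at each level? With the saddle point and the minima on both sides kept as optimised at B3LYP-D3(BJ)/def2-SVP, the barrier in electronic energy above the separated molecules in the gas phase comes to 3.8 kcal/mol at B3LYP-D3(BJ)/def2-SVP, 3.6 kcal/mol at PBE0-D3(BJ)/def2-SVP, 6.3 kcal/mol at PBE0-D3(BJ)/def2-TZVP and 8.5 kcal/mol at ωB97X-D/6-311+G(d,p).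

What remains is the energy of the product against the two starting molecules. The calculation arrives at a reaction energy of -120.8 kcal/mol in electronic energy between the separate, relaxed molecules of the two sides at B3LYP-D3(BJ)/def2-SVP in the gas phase. Next comes a reaction energy of -131.9 kcal/mol in electronic energy between the separate, relaxed molecules of the two sides at PBE0-D3(BJ)/def2-SVP//B3LYP-D3(BJ)/def2-SVP in the gas phase. Then comes a reaction energy of -124.2 kcal/mol in electronic energy between the separate, relaxed molecules of the two sides at PBE0-D3(BJ)/def2-TZVP//B3LYP-D3(BJ)/def2-SVP in the gas phase. The series closes with a reaction energy of -122.5 kcal/mol in electronic energy between the separate, relaxed molecules of the two sides at ωB97X-D/6-311+G(d,p)//B3LYP-D3(BJ)/def2-SVP in the gas phase.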